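Two bonds have to be made in `c1ccc([N-:9][N+:5]#[CH:1])cc1.COC(=O)[C:4]#[N:2]>>COC(=O)[c:4]1[n:9](-c2ccccc2)[n:5][cH:1][n:2]1`: C1-N2 and N9-C4. Nothing has to break outright; C1-N5 and N2-C4 stay in place as links, each drawn triple on the left and as part of a ring on the right. As drawn, N9 bears a formal minus charge and N5 a formal plus. As drawn, from left to right, this step is a 1,3-dipolar cycloaddition of a nitrile imine to a nitrile. Partner A is `[CH:1]#[N+:5][N-:9]c1ccccc1`, which bears C1, N5 and N9, and partner B is `COC(=O)[C:4]#[N:2]`, which bears N2 and C4.

Let us read around the drawn product: N9, N5, C1, N2, C4, and back to N9. That is a five-membered ring. Partner A brings three of these atoms in a row, and partner B brings the other two. A phenyl group sits on N9 and an ester group on C4, so N9-C4 joins the two substituted atoms. C1-N2 joins a carbon bearing a hydrogen to a nitrogen with no substituent.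

Now we go to the saddle point. How long are the two new bonds there? The optimised structure shows 2.09 Å for C1-N2 and 2.34 Å for N9-C4 at the transition state. The finished ring has C1-N2 measuring 1.36 Å at the product end of the path and N9-C4 measuring 1.37 Å.

For the next questions we need a convention: charges are IAO charges and bond orders are Wiberg bond orders in the IAO basis, at B3LYP-D3(BJ)/def2-SVP. How far has each new bond come? The calculation has C1-N2 with a bond order of 0.30 at the transition state and N9-C4 with a bond order of 0.18. C1-N2 has covered 22% of the way to its product bond order, and N9-C4 has covered 14% of the way to its product bond order. And the two links drawn triple? They stand at C1-N5 with a bond order of 2.13 and N2-C4 with a bond order of 2.62. Where does all this place us between the two ends? The saddle point is early, and the path runs in one stage.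

Which way do electrons go as the partners meet? Partner A has given up 0.08 e of charge at the transition state, and partner B has taken up 0.08 e of charge at the transition state. Which pair of frontier orbitals lies closer in energy? The gap from the HOMO of partner B to the LUMO of partner A at B3LYP-D3(BJ)/def2-SVP, 7.4 eV, is larger than the gap from the HOMO of partner A to the LUMO of partner B at B3LYP-D3(BJ)/def2-SVP, 3.8 eV.

Next we want energies, and the convention for them needs stating: unless something else is named, an energy here is a free energy (harmonic, 1 atm) at ωB97M-V/def2-TZVP on geometries from B3LYP-D3(BJ)/def2-SVP in the gas phase, and a barrier is counted from the separated molecules. What does it cost to bend each partner into shape? The electronic distortion energy of partner B at B3LYP-D3(BJ)/def2-SVP in the gas phase, 1.7 kcal/mol, is smaller than that of partner A, 14.0 kcal/mol. Against that cost stands an electronic interaction energy of -15.3 kcal/mol between the two distorted partners at the transition state at B3LYP-D3(BJ)/def2-SVP in the gas phase.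

How high is the climb, then? The calculation gives a barrier of 17.6 kcal/mol in free energy (harmonic, 1 atm) above the separated molecules at ωB97M-V/def2-TZVP//B3LYP-D3(BJ)/def2-SVP in the gas phase. And where does the step end? The computed step closes with a -67.6 kcal/mol reaction energy in free energy (harmonic, 1 atm) between the separate, relaxed molecules of the two sides at ωB97M-V/def2-TZVP//B3LYP-D3(BJ)/def2-SVP in the gas phase.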